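`c1cncc(-[n:4]2[n:7][cH:6][n:5][n:1]2)c1>>c1cncc([N-:4][N+:7]#[CH:6])c1.[N:5]#[N:1]`

`FC(F)(F)[n:4]1[n:7][cH:6][n:5][n:1]1>>FC(F)(F)[N-:4][N+:7]#[CH:6].[N:5]#[N:1]`

The two reactions shown share their class: either one, taken from left to right as drawn, is a loss of dinitrogen from a 2-substituted tetrazole to a nitrile imine.

The 3-pyridyl member and the trifluoromethyl member share one reacting core. Each left-hand side is a single molecule built on a five-membered ring of four nitrogen atoms and one carbon atom, and that carbon atom carries a hydrogen. Around the ring the labelled atoms run N4, N7, C6, N5, N1 and back to N4. Each right-hand side is two molecules, a nitrile imine and dinitrogen. The nitrile imine holds N4, N7 and C6 in an open chain, with a formal negative charge on N4 and a formal positive charge on N7; the dinitrogen consists of N1 and N5. The bonds C6-N5 and N4-N1 are gone on the right-hand side, and the ring is gone with them. C6-N7 is drawn there as a triple bond, and N1-N5 is the triple bond of dinitrogen. The one group that changes is the substituent on N4: a pyridine ring joined through a ring carbon in the 3-pyridyl member, a carbon bearing three fluorine atoms in the trifluoromethyl member. On each side of both reactions this group sits directly on N4, an atom that loses a bond.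

Neither kind of energy has structures of its own: structures and harmonic frequencies are those of B3LYP-D3(BJ)/def2-SVP; one definition serves both members: right-hand side less left-hand side, taken between the separate, relaxed molecules of the two sides; only the kind of energy changes; level and medium stay B3LYP-D3(BJ)/def2-SVP and the gas phase; reaction energies are ranked with their signs, the more negative being the lower, and not ranked at 1.0 kcal/mol or less apart; the conditions behind a free energy are an ideal gas at 1 atm for each molecule, and 298.15 K; both reactions split one molecule into two; the entropy gained with the new free motion enters only the free energy, with a minus sign.

The 3-pyridyl member has a reaction energy of 20.4 kcal/mol in electronic energy, the trifluoromethyl member one of 12.6 kcal/mol; the two differ by 7.8 kcal/mol, with the trifluoromethyl member the lower.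

In free energy the 3-pyridyl member shows a reaction energy of 4.2 kcal/mol, the trifluoromethyl member one of -3.4 kcal/mol; the difference comes to 7.6 kcal/mol, and the lower value belongs to the trifluoromethyl member.

Subtracting the 3-pyridyl member's reaction energy from the trifluoromethyl member's gives the energy of a formal exchange: the trifluoromethyl member's reaction forwards, the 3-pyridyl member's backwards.

On going from electronic energy to free energy the reaction energy of the 3-pyridyl member shifts by -16.2 kcal/mol, the one of the trifluoromethyl member by -16.0 kcal/mol; the difference was -7.8 kcal/mol and becomes -7.6 kcal/mol: a change of 0.2 kcal/mol.

For 46 pairs from 46 reactions of the class, one reaction energy shifts by 16.2 kcal/mol and a pair's difference by 0.3 kcal/mol (median sizes); in eight pairs out of ten the difference changes by 0.9 kcal/mol at most; of 29 pairs with a lower member in electronic energy, that member is still the lower in free energy in 23, the other one in none, and the call is too close in 6; that count includes this pair.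

For a pair of the class that was not counted, take the difference as it stands in electronic energy and use that value in free energy: eight pairs out of ten stay within 0.9 kcal/mol; the lower member stays the lower in 23 of 29 pairs that can be ranked; single reaction energies are shifted at least twice as much, 16.2 kcal/mol against 0.3 kcal/mol in the median; the 0.9 kcal/mol reflects how the differences scatter, not how accurate the harmonic treatment is.

In this pair the difference changes by 0.2 kcal/mol, within the rule's 0.9 kcal/mol; and the trifluoromethyl member keeps the lower reaction energy from electronic energy to free energy.

How often such an estimate holds was counted on some computed cases of the class; for further cases it may hold less often.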